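`COC(=O)[N-:1]/[N+:5](C)=[N:3]/C.C1[CH:7]=[CH:2]1>>COC(=O)[N:1]1[N:5](C)[N:3](C)[C@H:7]2C[C@@H:2]12`

`C/[N:3]=[N+:5](\C)[N-:1]C.C1[CH:7]=[CH:2]1>>C[N:3]1[N:5](C)[N:1](C)[C@H:2]2C[C@@H:7]12`

Taken from left to right as drawn, each of the two reactions is a 1,3-dipolar cycloaddition of an azimine to an alkene.

The methoxycarbonyl member and the methyl member share the same alkene and the same chain of three nitrogen atoms. On the left-hand side of each stand two separate molecules. One is the alkene, a three-membered ring in which C7 and C2 are joined by a double bond and the third ring atom is a methylene carbon. The other is the azimine, an open chain N1, N5, N3 with N5 in the middle. N5 bears a methyl group and a formal positive charge, N3 bears a methyl group and is double-bonded to N5, and N1 bears a formal negative charge. On the right-hand side of each stands one uncharged bicyclic molecule: a five-membered ring of N1, N5, N3, C7 and C2, fused at C7-C2 to the three-membered ring. N3-C7 forms and N1-C2 forms. N3-N5 drops to a single bond, and C7-C2 drops to a single bond. The changed group sits on N1, itself an atom whose bonds change: the methoxycarbonyl member has a methoxycarbonyl group there, attached through its carbonyl carbon, and the methyl member has a methyl group. On the right-hand side, the same group stands on the ring nitrogen bonded to C2.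

For both members the reaction energy is taken between the separate, relaxed molecules of the two sides, right-hand side less left-hand side; the structures of reactants and products were optimised once, in the gas phase, and both media use them; neither the kind of energy nor the level changes: each number is an electronic reaction energy at B3LYP-D3(BJ)/def2-SVP; lower means further towards the negative; at 1.0 kcal/mol or less apart, two reaction energies are too close to call. Taken in the gas phase, the reaction energy is -69.4 kcal/mol in the methoxycarbonyl member's case and -56.5 kcal/mol in the methyl member's; the two differ by 12.9 kcal/mol, with the methoxycarbonyl member the lower. In a conductor-like polarizable continuum model of acetonitrile the reaction energy of the methoxycarbonyl member is -65.1 kcal/mol and that of the methyl member -52.5 kcal/mol; the methoxycarbonyl member's reaction energy is the lower of the two, by 12.6 kcal/mol. The difference, the methyl member's reaction energy less the methoxycarbonyl member's, is itself a reaction energy: that of a formal exchange, the methyl member's reaction run forwards and the methoxycarbonyl member's run backwards. The methoxycarbonyl member's reaction energy shifts by +4.3 kcal/mol between the gas phase and the conductor-like model of acetonitrile; the methyl member's shifts by +4.0 kcal/mol; that takes the difference from +12.9 kcal/mol to +12.6 kcal/mol: a change of 0.3 kcal/mol. For this class the count runs over 300 pairs, which draw on 222 reactions: a pair's difference changes by a median of 1.0 kcal/mol, against 6.1 kcal/mol for a reaction energy alone, both as sizes; in eight pairs out of ten the change is 1.8 kcal/mol or less; 235 pairs can be ranked in the gas phase, and in the conductor-like model of acetonitrile the ranking is unchanged in 204, reversed in 1 and lost, as too close, in 30; this pair was itself counted for the class. On a further pair from this class, estimate the difference in the conductor-like model of acetonitrile by the one in the gas phase; eight times out of ten the two lie within 1.8 kcal/mol; the lower member stays the lower in 204 of 235 pairs that can be ranked; a difference changes by 1.0 kcal/mol in the median, a reaction energy on its own shifts by 6.1 kcal/mol: at least twice as much; what is measured is the change of medium, not the error of the continuum model. The rule, applied to this pair, misses by 0.3 kcal/mol, within the 1.8 kcal/mol allowed; the methoxycarbonyl member stays the lower member, in the gas phase and in the conductor-like model of acetonitrile.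

How often such an estimate holds was counted on some computed cases of the class; for further cases it may hold less often.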